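`C1CC[S:4]CC1.CC[C@H:1](C)[Cl:2]`

Take the structures first, before anything else. C1 carries a methyl group, an ethyl group, one hydrogen and the chlorine Cl2. The sulfide is a saturated ring of six atoms. S4 stands in that ring with a methylene group on either side. Here is the reaction as drawn: `C1CC[S:4]CC1.CC[C@H:1](C)[Cl:2]>>CC[C@@H:1](C)[S+:4]1CCCCC1.[Cl-:2]`. The step drawn here, read from left to right, is a bimolecular alkylation of a sulfide by an alkyl halide to a sulfonium salt. You can read the changes off the drawing: S4-C1 forms and C1-Cl2 breaks. On the right you find S4 with a formal positive charge and Cl2 as a free chloride ion, while the partners on the left carry no charge.

What would you expect from the structures alone? The forecaster reasoned that charge is created from neutral partners, so the transition state should resemble the products. It expected a late transition state. The forecaster thought that soft sulfur at a secondary carbon should bring S4-C1 into change before C1-Cl2. The path should run in one stage through a single transition state. The forecaster argued that neither a discrete carbocation nor a pentacoordinate intermediate would be plausible. The forecaster reasoned that a neutral sulfide, a secondary carbon and a middling leaving group should fix the height of the barrier.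

Now to the calculation, and to the terms it works in. The level is B3LYP-D3(BJ)/ma-def2-SVP (with p functions on hydrogen) in a conductor-like polarizable continuum model of acetonitrile and the energies are given in electronic energy, unless something else is named; a barrier is counted from the complex of the two partners; the geometries were optimised in that medium too. Bond orders are Wiberg bond orders in the IAO basis.

You walk the path from the reactant end, so start with the two bonds S4-C1 and C1-Cl2. At 24% of the stretch of the path in which the bonds change the electronic energy at B3LYP-D3(BJ)/ma-def2-SVP (with p functions on hydrogen) in a conductor-like polarizable continuum model of acetonitrile is 13.7 kcal/mol above the complex of the two partners, with S4-C1 at 2.92 Å (bond order 0.09), C1-Cl2 at 2.31 Å (0.59).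

Where does the transition state lie? The transition state comes at 45% of the stretch of the path in which the bonds change. How do S4-C1 and C1-Cl2 stand there? At 45% of the stretch of the path in which the bonds change the electronic energy at B3LYP-D3(BJ)/ma-def2-SVP (with p functions on hydrogen) in a conductor-like polarizable continuum model of acetonitrile is 16.8 kcal/mol above the complex of the two partners, with S4-C1 at 2.69 Å (bond order 0.28), C1-Cl2 at 2.57 Å (0.32). C1-Cl2 is further along than S4-C1 at the transition state. As for the position of that saddle point in bond order, the blind forecast that the transition state would be late does not hold: the two forming and breaking bonds have made 48% of their change in bond order at the transition state, on average: by that measure (under 40% early, over 60% late) it is central; where it lies on the way, in per cent of the stretch, is another measure.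

Do S4-C1 and C1-Cl2 change one after the other? The blind forecast that S4-C1 would change before C1-Cl2 along the path is one that the numbers lean against: they put C1-Cl2 ahead, though not by enough on every measure for a firm call. C1-Cl2 reaches half of its change at 35% of the stretch of the path in which the bonds change, and S4-C1 reaches half of its change at 60% of that stretch.

And the shape of the whole path? The blind forecast that the path would run in one stage holds: the path has a single stage.

How high is the climb? The calculation arrives at a barrier of 25.5 kcal/mol in electronic energy above the complex of the two partners at ωB97M-V/def2-TZVP//B3LYP-D3(BJ)/ma-def2-SVP (with p functions on hydrogen) in a conductor-like polarizable continuum model of acetonitrile. Beside it stands a barrier of 16.8 kcal/mol in electronic energy above the complex of the two partners at B3LYP-D3(BJ)/ma-def2-SVP (with p functions on hydrogen) in a conductor-like polarizable continuum model of acetonitrile. The blind forecast of 25.0 kcal/mol for the barrier in electronic energy above the complex of the two partners at B3LYP-D3(BJ)/ma-def2-SVP (with p functions on hydrogen) in a conductor-like polarizable continuum model of acetonitrile was 8.2 kcal/mol too high.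

Now go on along the path, and keep your eye on S4-C1 and C1-Cl2. At 98% of the stretch of the path in which the bonds change the electronic energy at B3LYP-D3(BJ)/ma-def2-SVP (with p functions on hydrogen) in a conductor-like polarizable continuum model of acetonitrile is 2.6 kcal/mol above the complex of the two partners, with S4-C1 at 2.06 Å (bond order 0.82), C1-Cl2 at 3.14 Å (0.02). The point at 98% of that stretch is not the path's end: its energy stands 9.8 kcal/mol above the minimum at the product end of the path. The whole step comes out with a reaction energy of -7.2 kcal/mol in electronic energy between the minima at the two ends of the path at B3LYP-D3(BJ)/ma-def2-SVP (with p functions on hydrogen) in a conductor-like polarizable continuum model of acetonitrile.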